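Study notes, one ring closure. What the forecaster had: the structures, the bonds that change, the level and the medium. What it lacked: every number of the calculation.

The step as drawn: `C[C:7](=[CH2:6])[C:3](C(F)(F)F)=[N+:8]=[N-:1]>>C[C:7]1=[C:3](C(F)(F)F)[N:8]=[N:1][CH2:6]1`.

The step drawn here, read from left to right, is a 1,5-electrocyclisation of a vinyldiazo compound to a 3H-pyrazole.

Read the left side from the methylene end. C6 is the terminal methylene carbon, doubly bonded to C7, and C7 also bears a methyl group. C7 is joined to C3, which bears the trifluoromethyl group and the diazo unit, with N8 in the middle and N1 at the terminal position. N8 is drawn with the formal positive charge and N1 with the negative one. On the right side N1 is bonded to C6, so a five-membered ring closes from C6, C7, C3, N8 and N1. One bond forms, C6-N1, and none breaks as drawn. Around it the drawing moves the double bonds: C7-C3 rises to a double bond, and C6-C7 and C3-N8 each drop to a single bond. Both formal charges are gone from the product.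

Now the forecaster's reasoning on the barrier. The forecaster reasoned that the trifluoromethyl group would stabilise the open dipolar reactant and raise the cost of disturbing it. The forecaster thought that the methyl group on C7 would help N1 find electron density at C6. It judged the net effect of the two groups to be small, and it reasoned that the closure itself would be easy. The forecaster concluded that the barrier should rest on that ease, with an entropy penalty for freezing the rotation about the bond between C3 and C7 added on top.

On the shape of the saddle point, the forecaster expected the product to be strongly favoured since a new sigma bond would form and the dipolar charge separation would vanish. The forecaster inferred that the transition state should be early, with the forming bond long and the vinyl and diazo fragments only beginning to bend toward each other.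

Now the calculation. Energies are given in free energy (harmonic, 1 atm) at ωB97X-D/def2-TZVP//B3LYP-D3(BJ)/def2-SVP in the gas phase, unless something else is named, and a barrier is counted from the minimum at the reactant end of the path.

How high is the climb? The calculation gives a 26.8 kcal/mol barrier in free energy (harmonic, 1 atm) above the minimum at the reactant end of the path at ωB97X-D/def2-TZVP//B3LYP-D3(BJ)/def2-SVP in the gas phase.

The blind forecast of 19.0 kcal/mol for the barrier in free energy (harmonic, 1 atm) above the minimum at the reactant end of the path at ωB97X-D/def2-TZVP//B3LYP-D3(BJ)/def2-SVP in the gas phase lies 7.8 kcal/mol under the calculated value.

For the step as a whole there is a reaction energy in free energy (harmonic, 1 atm) between the minima at the two ends of the path at ωB97X-D/def2-TZVP//B3LYP-D3(BJ)/def2-SVP in the gas phase that comes to -11.9 kcal/mol.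

Next, the geometry of the new bond. The optimised structure has a C6-N1 distance of 2.18 Å at the transition state.

The forecast of 2.20 Å for C6-N1 is 0.02 Å longer than the calculated value and counts as a hit.

The closed ring has a C6-N1 distance of 1.46 Å at the product end of the path.

Then the electrons. For what comes next, by bond order is meant the Wiberg bond order in the IAO basis, by charge the IAO charge, at B3LYP-D3(BJ)/def2-SVP. The carbon of the new bond shows -0.33 e on C6 at the reactant end of the path, then -0.34 e on C6 at the transition state. Its nitrogen partner shows -0.07 e on N1 at the reactant end of the path, then -0.07 e on N1 at the transition state.

How far have the bonds come at the saddle point? The calculation has a bond order of 0.46 for C6-N1, a bond order of 1.35 for C7-C3 and a bond order of 1.43 for C6-C7. The nitrogen pair shows a bond order of 2.10 for N8-N1.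

C6-N1 stands at 41% of its change in bond order.

Along the path the bonds change in one stage.

On the position of the transition state: the blind forecast that the transition state would be early does not hold: this is a central transition state.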